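Notes to self on the vinyl shift in `C=[CH:7]/[C:5](=[CH:9]/N)[NH2:2]>>C=[CH:7][CH:9](N)[C-:5]=[NH2+:2]`. The forecaster could see the two drawn structures, the list of bonds that change, and the method it was asked about. It had no geometry and no energy from the calculation to go on.

What the drawings say is simple. In `C=[CH:7]/[C:5](=[CH:9]/N)[NH2:2]` the vinyl carbon C7 is attached to C5, and C5 carries the amino nitrogen N2. In `C=[CH:7][CH:9](N)[C-:5]=[NH2+:2]` the same carbon is attached to C9. So C9-C7 forms and C5-C7 breaks. C5, C7 and C9 are the three reacting atoms, so the transition state has to be a three-membered ring. The product is drawn with a formal negative charge on C5 and a formal positive charge on N2.

Now the reasoning of the forecast. The forecaster reasoned that the starting diene is stabilised by conjugation with its two amino groups. It reasoned that the product gives up the conjugated double bond and gains a carbene-like centre at C5, so the step should cost a great deal of energy. The forecaster argued that the amino group on C5 and the pi system of the migrating vinyl group would help somewhat, but it still expected a high barrier. The forecaster held that a step this costly should have a product-like saddle point, so it expected a late transition state. For such a geometry it expected the breaking bond to be stretched a long way and the forming bond to be somewhat shorter than that.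

On to the calculation, geometry before energy. The calculation finds that the path runs in one stage, and the saddle point shows a single imaginary frequency of 460i cm-1. The ring has 1.68 Å for C9-C7 and 1.72 Å for C5-C7 at the transition state. For reference, the calculation gives C5-C7 measuring 1.45 Å at the reactant end of the path and C9-C7 measuring 1.51 Å at the product end of the path.

How far along are the bonds? A convention to note here: the charges are IAO charges and the bond orders are of Wiberg's kind, in the IAO basis, at B3LYP-D3(BJ)/def2-SVP. By that measure the calculation gives C9-C7 with a bond order of 0.65 at the transition state and C5-C7 with a bond order of 0.62. In terms of progress, on average the two forming and breaking bonds stand at 56% of their change in bond order.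

For the energies, what follows is electronic energy at M06-2X/def2-TZVP on geometries from B3LYP-D3(BJ)/def2-SVP in the gas phase wherever nothing else is named, with each barrier counted from the minimum at the reactant end of the path. The calculation gives a 64.4 kcal/mol barrier in electronic energy above the minimum at the reactant end of the path at M06-2X/def2-TZVP//B3LYP-D3(BJ)/def2-SVP in the gas phase. The step as a whole comes with a reaction energy of 40.2 kcal/mol in electronic energy between the minima at the two ends of the path at M06-2X/def2-TZVP//B3LYP-D3(BJ)/def2-SVP in the gas phase.

Verdicts, item by item. On the forming bond: the blind forecast of 1.85 Å for C9-C7 at the transition state came out 0.17 Å too long. On the breaking bond: the forecast of 2.00 Å for C5-C7 came out 0.28 Å too long. On where the saddle point lies along the path: the blind forecast that the transition state would be late does not hold: the transition state is central. On the height of the climb: the blind forecast of 62.0 kcal/mol for the barrier in electronic energy above the minimum at the reactant end of the path at M06-2X/def2-TZVP//B3LYP-D3(BJ)/def2-SVP in the gas phase came out 2.4 kcal/mol too low.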